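`CCC[C:2](=[O:8])[C:5](C)=[C:4](C)[CH3:6]`

C2 carries the carbonyl oxygen O8 and a propyl chain; its neighbour C5 bears a methyl group and is double-bonded to C4, and C4 holds two methyl groups, one of which is C6 with its hydrogen H6: `CCC[C:2](=[O:8])[C:5](C)=[C:4](C)[CH3:6]>>CCC/[C:2]([OH:8])=[C:5](\C)[C:4](C)=[CH2:6]`. As drawn, H6-O8 forms and H6-C6 breaks. C6-C4 and C5-C2 each rise to a double bond, while C4-C5 and C2-O8 each drop to a single bond. As drawn, from left to right, this step is a [1,5] sigmatropic shift of hydrogen from a methyl group, cis to the carbonyl group, to the oxygen of an enone or enal, giving a dienol.

From these structures one would expect the electrons to shift in a single concerted event. The forecaster reasoned that the transition state should lose much of the enone conjugation with the hydrogen in transit. The alkyl substituents on C4 and C5 were expected to stabilise the migrating framework slightly. The oxygen should be a good acceptor of hydrogen. The forecaster concluded that the barrier should lie a little under that of the purely hydrocarbon analogue. For the reaction energy, the forecaster reasoned that trading a carbon-oxygen double bond for a carbon-carbon double bond and an oxygen-hydrogen bond should cost energy. It expected the conjugated diene and the conjugated enol of the product to give some of that back. It concluded that the dienol should lie above the reactant.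

Unless something else is named, barriers are counted from the reactant at its lowest located minimum and given in electronic energy, in the gas phase, at ωB97M-V/def2-TZVP//B3LYP-D3(BJ)/def2-SVP. In the calculation the step has a barrier of 29.3 kcal/mol above the reactant at its lowest located minimum, in electronic energy at ωB97M-V/def2-TZVP//B3LYP-D3(BJ)/def2-SVP in the gas phase. The blind forecast of 39.0 kcal/mol for the barrier in electronic energy above the reactant at its lowest located minimum at ωB97M-V/def2-TZVP//B3LYP-D3(BJ)/def2-SVP in the gas phase lies 9.7 kcal/mol over the calculated value.

The same saddle point can be quoted in other kinds of energy. Counting zero-point energy gives a barrier of 26.3 kcal/mol above the reactant at its lowest located minimum, in electronic energy with zero-point energy at ωB97M-V/def2-TZVP//B3LYP-D3(BJ)/def2-SVP in the gas phase. Enthalpy yields a barrier of 25.7 kcal/mol above the reactant at its lowest located minimum, in enthalpy at ωB97M-V/def2-TZVP//B3LYP-D3(BJ)/def2-SVP in the gas phase. The harmonic treatment of free energy gives a barrier of 27.5 kcal/mol above the reactant at its lowest located minimum, in free energy (harmonic, 1 atm) at ωB97M-V/def2-TZVP//B3LYP-D3(BJ)/def2-SVP in the gas phase. The low-mode treatment gives a barrier of 27.0 kcal/mol above the reactant at its lowest located minimum, in free energy (low modes after Grimme, 1 atm) at ωB97M-V/def2-TZVP//B3LYP-D3(BJ)/def2-SVP in the gas phase. The standard state of a free energy for a dissolved species is the fixed reference concentration at which each species is counted. On the molar standard state, the two treatments give a barrier of 27.5 kcal/mol above the reactant at its lowest located minimum, in free energy (harmonic, 1 M) at ωB97M-V/def2-TZVP//B3LYP-D3(BJ)/def2-SVP in the gas phase and a barrier of 27.0 kcal/mol above the reactant at its lowest located minimum, in free energy (low modes after Grimme, 1 M) at ωB97M-V/def2-TZVP//B3LYP-D3(BJ)/def2-SVP in the gas phase.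

Other levels come next. One set of structures, the saddle point and the minima on both sides as optimised at B3LYP-D3(BJ)/def2-SVP, gives a barrier in electronic energy above the reactant at its lowest located minimum in the gas phase of 26.7 kcal/mol at B3LYP-D3(BJ)/def2-SVP, 27.6 kcal/mol at B3LYP-D3(BJ)/def2-TZVP, 29.0 kcal/mol at M06-2X/6-311+G(d,p), 28.5 kcal/mol at ωB97X-D/def2-SVP and 29.3 kcal/mol at ωB97M-V/def2-TZVP. With the basis set changed alone, going from B3LYP-D3(BJ)/def2-SVP to B3LYP-D3(BJ)/def2-TZVP//B3LYP-D3(BJ)/def2-SVP, in electronic energy in the gas phase, moves the barrier, counted from the reactant at its lowest located minimum, by 0.9 kcal/mol: the two values count as about the same. With the functional changed alone, going from B3LYP-D3(BJ)/def2-SVP to ωB97X-D/def2-SVP//B3LYP-D3(BJ)/def2-SVP, in electronic energy in the gas phase, raises the barrier, counted from the reactant at its lowest located minimum, by 1.8 kcal/mol. With functional and basis set changed together, going from B3LYP-D3(BJ)/def2-SVP to M06-2X/6-311+G(d,p)//B3LYP-D3(BJ)/def2-SVP, in electronic energy in the gas phase, raises the barrier, counted from the reactant at its lowest located minimum, by 2.3 kcal/mol.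

The step ends at the dienol `C=C(C)/C(C)=C(\O)CCC`. It has a 9.4 kcal/mol reaction energy between the reactant and the product, each at its lowest located minimum, in electronic energy at ωB97M-V/def2-TZVP//B3LYP-D3(BJ)/def2-SVP in the gas phase. The path has a 9.2 kcal/mol reaction energy between the minima at the two ends of the path, in electronic energy at ωB97M-V/def2-TZVP//B3LYP-D3(BJ)/def2-SVP in the gas phase. The geometry's own level gives an 11.0 kcal/mol reaction energy between the minima at the two ends of the path, in electronic energy at B3LYP-D3(BJ)/def2-SVP in the gas phase. The blind forecast of 10.0 kcal/mol for the reaction energy in electronic energy between the reactant and the product, each at its lowest located minimum at ωB97M-V/def2-TZVP//B3LYP-D3(BJ)/def2-SVP in the gas phase lies 0.6 kcal/mol over the calculated value and counts as a hit.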